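In `COC(=O)[C:1]#[N+:4][N-:6]C.CO[C:3]#[CH:7]>>COC(=O)[c:1]1[n:4][n:6](C)[c:3](OC)[cH:7]1`, a methyl ester group sits on C1 and a methyl group on N6 of one molecule, while the other molecule carries a methoxy group on C3 and a hydrogen on C7. The step drawn here, read from left to right, is a 1,3-dipolar cycloaddition of a nitrile imine to an alkyne. The nitrile imine `C[N-:6][N+:4]#[C:1]C(=O)OC` offers a chain of three reacting atoms, C1, N4 and N6. C1 is joined to N4 by a triple bond, and N4 is joined to N6 by a single bond. As drawn, N4 bears a formal positive charge and N6 a formal negative charge, and the molecule as a whole is neutral. The alkyne `[CH:7]#[C:3]OC` is methoxyethyne, with the triple bond C7-C3 between its two carbons; C3 is attached to the oxygen of the methoxy group, and C7 is the terminal carbon. Two bonds form, each joining one end of the chain to one carbon of the alkyne. The new bond C1-C7 links the ester-bearing carbon to the terminal alkyne carbon, and the new bond N6-C3 links the methyl-bearing nitrogen to the methoxy-bearing carbon. At the saddle point, the reacting atoms C1, N4, N6, C3 and C7 form a ring of five atoms. The product `COC(=O)[c:1]1[cH:7][c:3](OC)[n:6](C)[n:4]1` is a neutral pyrazole with no formal charges: in its new ring, C1 bears the ester group, N6 the methyl group, C3 the methoxy group and C7 a hydrogen, and N4 bears no substituent. Geometries from B3LYP-D3(BJ)/def2-SVP; on them electronic energies in the gas phase, barriers from the complex of the two partners. The barriers here count from the complex to which the two molecules first bind: at B3LYP-D3(BJ)/def2-SVP it lies 7.4 kcal/mol below them, and from them the barrier would read -0.1 kcal/mol, a negative number. The depth of the complex is no sharp number here: in a double-zeta basis close partners borrow each other's basis functions, and that lowers both the complex and the transition state by a few kcal/mol against the separated molecules. From B3LYP-D3(BJ)/def2-SVP to ωB97M-V/def2-TZVP this step's barrier goes from 7.3 kcal/mol to 12.5 kcal/mol: by +5.2 kcal/mol. In its class, 153 steps computed alike, the same change comes to +1.8 kcal/mol in the median and to between +0.7 kcal/mol and +2.9 kcal/mol in eight of ten: this step lies over the upper end of that span. What to allow for on a next step of this class computed alike: 1.1 kcal/mol around the barrier at B3LYP-D3(BJ)/def2-SVP with the class's median added, as in eight of ten or more of these steps. For this step the sum is 9.1 kcal/mol and the barrier at ωB97M-V/def2-TZVP 12.5 kcal/mol: 3.4 kcal/mol apart, outside the allowance; taken as it is, the barrier at B3LYP-D3(BJ)/def2-SVP misses that at ωB97M-V/def2-TZVP by 5.2 kcal/mol; this step is one of the 153 steps counted.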